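`O=C1CC[N+:9](=[CH2:6])[N-:4]1.N#CC[C:8]#[CH:7]>>N#CC[C:8]1=[CH:7][CH2:6][N:9]2CCC(=O)[N:4]21`

`O=C1CC[N+:9](=[CH2:6])[N-:4]1.Fc1c(F)c(F)c([C:8]#[CH:7])c(F)c1F>>O=C1CC[N:9]2[CH2:6][CH:7]=[C:8](c3c(F)c(F)c(F)c(F)c3F)[N:4]12`

One class holds both reactions shown: taken from left to right as drawn, either one is a 1,3-dipolar cycloaddition of an azomethine imine to an alkyne.

The single change between the two reactions is the group on C8: a cyanomethyl group in the cyanomethyl member, a pentafluorophenyl group in the pentafluorophenyl member. The left-hand side of each member holds two molecules. One is the same in both: a five-membered ring of N4, N9, two methylene carbons and a carbonyl carbon, with a positive formal charge on N9, a negative formal charge on N4, and an exocyclic methylene carbon, C6, double-bonded to N9. The other is a terminal alkyne, with the triple bond C7-C8, a hydrogen on C7 and the varied group on C8. The right-hand side of each member is one molecule with two five-membered rings fused at N4 and N9, and it carries no formal charges. The new ring runs through N4, N9, C6, C7 and C8. Two bonds form in both members: C6-C7 and N4-C8. C6-N9 drops to a single bond, and C7-C8, triple on the left-hand side, is a double bond on the right-hand side. On both sides the varied group stands directly on C8, an atom whose bonds change. In the cyanomethyl member a methylene carbon joins C8 to the cyano group, which lies further off; in the pentafluorophenyl member a ring carbon is bonded to C8, and the five fluorine atoms lie further off on that ring.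

Neither the level nor the medium changes: each number is a reaction energy at B3LYP-D3(BJ)/def2-SVP in the gas phase; either member's reaction energy is a difference between the separate, relaxed molecules of the two sides: right-hand side less left-hand side; two reaction energies within 1.0 kcal/mol of each other are too close to call; otherwise the more negative one is named as the lower; reactants and products keep the structures optimised at B3LYP-D3(BJ)/def2-SVP, where their harmonic frequencies are computed as well; free energy is meant at 298.15 K, with each molecule as an ideal gas at 1 atm; where two molecules become one, the free motion of two is traded for vibration in one, and the entropy so lost puts the reaction energy in free energy above the electronic one.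

The cyanomethyl member's reaction energy in electronic energy amounts to -65.4 kcal/mol, the pentafluorophenyl member's to -60.8 kcal/mol; the two differ by 4.6 kcal/mol, with the cyanomethyl member the lower.

The cyanomethyl member has a reaction energy of -47.2 kcal/mol in free energy, the pentafluorophenyl member one of -42.5 kcal/mol; the two differ by 4.7 kcal/mol, with the cyanomethyl member the lower.

On paper, the pentafluorophenyl member's reaction forwards and the cyanomethyl member's backwards add up to an exchange, whose energy is the pentafluorophenyl member's reaction energy less the cyanomethyl member's.

Between electronic energy and free energy the shifts in reaction energy are +18.2 kcal/mol for the cyanomethyl member, +18.3 kcal/mol for the pentafluorophenyl member; that takes the difference from +4.6 kcal/mol to +4.7 kcal/mol: a change of 0.1 kcal/mol.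

For 263 counted pairs from 257 reactions of the class, one reaction energy shifts by 18.0 kcal/mol and a pair's difference by 0.5 kcal/mol (median sizes); in eight pairs out of ten the difference changes by 1.0 kcal/mol at most; of 197 pairs with a lower member in electronic energy, that member is still the lower in free energy in 194, the other one in none, and the call is too close in 3; the pairs counted for the class include this pair.

Given a further pair from this class, the difference in free energy can be put equal to the one in electronic energy, a rule that is off by 1.0 kcal/mol or less eight times out of ten; the ranking is kept in 194 of 197 ranked pairs; one reaction energy alone shifts by 18.0 kcal/mol in the median, at least double the 0.5 kcal/mol of a difference; the counts compare one setting with the other and give no verdict on the harmonic treatment.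

In this pair the difference changes by 0.1 kcal/mol, within the rule's 1.0 kcal/mol; and the cyanomethyl member keeps the lower reaction energy from electronic energy to free energy.

How often such an estimate holds was counted on some computed cases of the class; for further cases it may hold less often.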